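`C[C:7]1=[CH:5][CH:4]=[CH:6]C1.N#C/[CH:1]=[CH:2]\C#N`

A methyl group sits on C7 of the five-membered ring in `C[C:7]1=[CH:5][CH:4]=[CH:6]C1`, and a ring methylene links C7 to C6; in `N#C/[CH:1]=[CH:2]\C#N`, C1 and C2 each bear one cyano group and one hydrogen, with the two cyano groups cis across the C1-C2 double bond. The whole reaction is drawn as `C[C:7]1=[CH:5][CH:4]=[CH:6]C1.N#C/[CH:1]=[CH:2]\C#N>>C[C@:7]12C[C@H:6]([CH:4]=[CH:5]1)[C@@H:2](C#N)[C@H:1]2C#N`. The step drawn here, read from left to right, is a Diels-Alder reaction. The diene in the ring runs C7, C5, C4, C6, with double bonds at C7-C5 and C4-C6 and the single bond C5-C4 between them. C7-C1 forms and C6-C2 forms, one new bond at each end of the diene. C7-C5 drops to a single bond, C4-C6 drops to a single bond, C1-C2 drops to a single bond, and C5-C4 rises to a double bond. What is new in the product is a bridged ring system: the methylene spans C7 and C6, C7 now bears the methyl group and C1, C6 bears a hydrogen and C2, and C1 and C2 each bear a cyano group on a singly bonded carbon. At the saddle point the reacting atoms form a ring of six atoms, and its shape is exo, with cyano as the reference group. In this class two molecules meet at the saddle point; level, geometries and harmonic frequencies: B3LYP-D3(BJ)/def2-SVP; ideal gases, 298.15 K, 1 atm each; barriers count from the separated molecules. Three terms lead from the electronic barrier to the free energy of activation: zero-point energy, thermal enthalpy, and minus the temperature times the entropy, each as a change. In free energy the barrier of this step reads 19.3 kcal/mol, in electronic energy 4.1 kcal/mol: they differ by the correction, +15.2 kcal/mol. The entropy term alone comes to +14.0 kcal/mol: at the saddle point two molecules move as one unit, and free motion has turned into vibration. Four in five of 3,917 counted steps of the class show a correction from +14.2 kcal/mol to +15.8 kcal/mol, median +15.0 kcal/mol; this step's correction lies inside that range. For a further step of the class: its electronic barrier plus 15.0 kcal/mol, margin 0.8 kcal/mol: enough in at least four of five counted steps. The rule's answer for this step is 19.1 kcal/mol, the calculated barrier 19.3 kcal/mol; they part by 0.2 kcal/mol: inside the margin.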